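`CO/[CH:1]=[CH:9]/[CH2:3][O:7][C:4]#[N:2]`

The ring where the bonds change has six atoms: C1, C9, C3, O7, C4 and N2, in that order around, with N2 coming back to C1. The starting material is `CO/[CH:1]=[CH:9]/[CH2:3][O:7][C:4]#[N:2]`. Reading along the chain: a methyl group on an oxygen, that oxygen on C1, C1 double-bonded to C9, C9 joined to the methylene carbon C3, C3 on O7, O7 on C4, and C4 triple-bonded to N2. The cyano group therefore hangs on O7, with N2 as the open end of the chain. Note to self: the methoxy oxygen has no label and is a different atom from O7. C1 and C9 carry one hydrogen each, C3 carries two, and the double bond is drawn (E). The methoxy group is the one substituent on the reacting atoms, and it stands on C1.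

In one step N2-C1 forms, joining the cyano nitrogen to the methoxy-bearing carbon, and O7-C3 breaks. Around the ring, the other four bonds shift: C9-C1 drops to a single bond, C3-C9 rises to a double bond, C4-O7 rises to a double bond, and N2-C4 drops from triple to double. No hydrogen moves and no atom leaves.

The product is `CO[C@@H:1]([CH:9]=[CH2:3])[N:2]=[C:4]=[O:7]`. C1 keeps its methoxy group and its hydrogen, stays bonded to C9, and now also holds N2, which makes it a stereocentre, drawn as one configuration. C9 and C3 are a vinyl group on C1, with C3 as the methylene end. C4 stands between N2 and O7, double-bonded to each. Neither structure has a formal charge.

As drawn, this reaction is a [3,3]-sigmatropic rearrangement of an allylic cyanate or thiocyanate to an isocyanate or isothiocyanate; a card of that class is counted over 46 such reactions that we have computed ourselves, each with a path that joins its two ends; all of them vary in the (E) group on the end carbon of the allyl part of the cyanate. Energies are electronic energies at ωB97M-V/def2-TZVP//B3LYP-D3(BJ)/def2-SVP in the gas phase; a barrier counts from the minimum at the reactant end of the path. From 13.1 kcal/mol to 19.0 kcal/mol run the middle eight tenths of the card's barriers; the median of all is 18.0 kcal/mol. The card's test on itself: each member is left out in turn and given the median of the others; the mean absolute error is 1.6 kcal/mol, and 76% of the estimates lie within two kcal/mol. For this reaction the estimate, the median of the other members, is 18.0 kcal/mol. Its calculated barrier is 9.8 kcal/mol. This barrier lies under the lower end of the span in which eight of ten of the card's barriers lie. The estimate came out 8.2 kcal/mol too high, a miss larger than the card's mean error of 1.6 kcal/mol. At the saddle point, N2-C1: between 2.42 Å and 2.59 Å in eight of ten of the card's reactions, 2.49 Å by the card's estimate, 2.68 Å in the calculation; O7-C3: between 2.03 Å and 2.10 Å in eight of ten of the card's reactions, 2.06 Å by the card's estimate, 1.97 Å in the calculation. By how far its bonds have changed, this is an early transition state.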